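The ring to watch in `C/[N+:5]([O-:3])=[CH:1]/C1CC1.COCC[C:6]#[CH:9]>>COCC[C:6]1=[CH:9][C@@H:1](C2CC2)[N:5](C)[O:3]1` is the one the reacting atoms form at the saddle point: five atoms, with C1, N5 and O3 from the left-hand molecule and C6 and C9 from the right-hand one.

On the left, C1 carries a hydrogen and the cyclopropyl ring and is double-bonded to N5. N5 also holds a methyl group and O3; it has the formal plus charge, and O3 has the formal minus charge. On the right, C6 and C9 share a triple bond. C9 is the end carbon with its hydrogen, and C6 holds the methoxyethyl chain. In the product, the new bonds C1-C9 and O3-C6 close the ring. C1-N5 drops to a single bond, and C9-C6 is a double bond in the ring. The step drawn here, read from left to right, is a 1,3-dipolar cycloaddition of a nitrone to an alkyne.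

The geometries come from B3LYP-D3(BJ)/def2-SVP in the gas phase: the saddle point and the minima on both sides were optimised there, and each other level here is a single point on those structures. Two such levels stand beside it, one keeping the basis set and one with a new functional and a new basis set.

When I read a barrier in a paper, I ask at which level it was obtained. How high is the climb for this pair of molecules? How far does the number differ from level to level? Unless something else is named, barriers are counted from the separated molecules and given in electronic energy, in the gas phase, at B3LYP-D3(BJ)/def2-SVP.

I take the differences before the barriers themselves. Start with the level that keeps the basis set: with B3LYP-D3(BJ)/def2-SVP as the reference, B3LYP/def2-SVP//B3LYP-D3(BJ)/def2-SVP gives a barrier, counted from the separated molecules, that is 9.0 kcal/mol higher, in electronic energy in the gas phase. Then comes the level with the new functional and basis set: with B3LYP-D3(BJ)/def2-SVP as the reference, PBE0-D3(BJ)/def2-TZVP//B3LYP-D3(BJ)/def2-SVP gives a barrier, counted from the separated molecules, that is 3.5 kcal/mol higher, in electronic energy in the gas phase.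

In the calculation, for this nitrone and this alkyne, level after level on the same structures (the saddle point and the minima on both sides, from B3LYP-D3(BJ)/def2-SVP), the barrier in electronic energy above the separated molecules in the gas phase reads 10.0 kcal/mol at B3LYP-D3(BJ)/def2-SVP, 19.0 kcal/mol at B3LYP/def2-SVP and 13.5 kcal/mol at PBE0-D3(BJ)/def2-TZVP.

That leaves the energy between the two sides of the equation, taken in the same order of levels. The calculation places the step at a reaction energy of -49.5 kcal/mol in electronic energy between the separate, relaxed molecules of the two sides at B3LYP-D3(BJ)/def2-SVP in the gas phase. Next stands a reaction energy of -41.6 kcal/mol in electronic energy between the separate, relaxed molecules of the two sides at B3LYP/def2-SVP//B3LYP-D3(BJ)/def2-SVP in the gas phase. Last comes a reaction energy of -49.8 kcal/mol in electronic energy between the separate, relaxed molecules of the two sides at PBE0-D3(BJ)/def2-TZVP//B3LYP-D3(BJ)/def2-SVP in the gas phase.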